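`[CH2:9]=[N+:6]=[N-:3].Fc1cc(F)cc([C:7]#[CH:2])c1>>Fc1cc(F)cc([C:7]2=[CH:2][CH2:9][N:6]=[N:3]2)c1`

`[CH2:9]=[N+:6]=[N-:3].Fc1c(F)c(F)c([C:7]#[CH:2])c(F)c1F>>Fc1c(F)c(F)c([C:7]2=[CH:2][CH2:9][N:6]=[N:3]2)c(F)c1F`

Each of the two reactions drawn here, read from left to right, is a 1,3-dipolar cycloaddition of a diazo compound to an alkyne.

Three hydrogens on the aryl ring of the 3,5-difluorophenyl member are fluorines in the pentafluorophenyl member, and that is the single change between the two drawings. In the 3,5-difluorophenyl member those hydrogens sit ortho and para to the alkyne, with fluorines at both meta positions. The pentafluorophenyl member has fluorine on every ring carbon except the one bonded to C7. Both members share one partner, diazomethane: the methylene carbon C9 is bonded to N6, and N6 to the end nitrogen N3, with a formal plus charge on N6 and a formal minus charge on N3. Each alkyne is terminal: C2 carries a hydrogen and C7 carries the aryl ring. In both reactions two bonds form, C9-C2 and N3-C7, and no bond is drawn as breaking. C9-N6 drops to a single bond, and C2-C7, a triple bond in the alkyne, is a double bond in the product. The changed group, the aryl ring, sits directly on C7, an atom that gains a bond; the exchanged fluorines stand on that ring. Each product is a five-membered ring of C7, C2, C9, N6 and N3, with one double bond between C7 and C2 and another between N6 and N3. C9 is a ring methylene, and the aryl ring stays on C7, now bonded to N3.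

Two barriers that lie 1.0 kcal/mol or less apart count as too close to call; for either member a barrier is the height above the separated molecules; one set of geometries, from B3LYP-D3(BJ)/def2-SVP, serves both levels; the numbers compared are electronic energies in the gas phase. At B3LYP/def2-SVP one finds a barrier of 16.5 kcal/mol for the 3,5-difluorophenyl member and of 15.3 kcal/mol for the pentafluorophenyl member; the gap is 1.2 kcal/mol, and the lower barrier is the pentafluorophenyl member's. The 3,5-difluorophenyl member's barrier stands at 11.6 kcal/mol and the pentafluorophenyl member's at 10.2 kcal/mol at B3LYP-D3(BJ)/def2-SVP: the pentafluorophenyl member has the lower barrier, by 1.4 kcal/mol. Between B3LYP/def2-SVP and B3LYP-D3(BJ)/def2-SVP the two barriers move by -4.9 kcal/mol (the 3,5-difluorophenyl member) and -5.1 kcal/mol (the pentafluorophenyl member); with its sign, as the pentafluorophenyl member's barrier less the 3,5-difluorophenyl member's, the gap reads -1.2 kcal/mol and then -1.4 kcal/mol: a move of 0.2 kcal/mol. Among 327 counted pairs that 313 reactions of the class form, the median size of a barrier's move is 6.9 kcal/mol, that of a gap's move 0.7 kcal/mol; 1.8 kcal/mol or less is the move of eight gaps in ten; 238 of the pairs have a gap that is called at B3LYP/def2-SVP: at B3LYP-D3(BJ)/def2-SVP the order is kept in 184 of these, turned round in 11 and too close to call in 43; the count takes in this pair too. Where a further pair of the class comes in, carry the gap over from B3LYP/def2-SVP to B3LYP-D3(BJ)/def2-SVP unchanged and allow 1.8 kcal/mol, which covers eight cases of ten; a barrier by itself moves by 6.9 kcal/mol in the median, at least twice as far as a gap (0.7 kcal/mol); what is counted is what the change of level does to a pair's gap, not the error of either level. For this pair the gap's move is 0.2 kcal/mol: within the 1.8 kcal/mol that covers eight cases of ten; the order of the two holds, with the pentafluorophenyl member the lower at B3LYP/def2-SVP as at B3LYP-D3(BJ)/def2-SVP.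

How often such an estimate holds was counted on some computed cases of the class; for further cases it may hold less often.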